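`[CH3:9][OH:8].FC(F)[C:7](C1CCC1)=[O:4]>>[CH2:9]=[O:8].FC(F)[C@H:7](C1CCC1)[OH:4]`

`[CH3:9][OH:8].FC(F)[C:7](c1ccccn1)=[O:4]>>[CH2:9]=[O:8].FC(F)[C@@H:7](c1ccccn1)[OH:4]`

Taken from left to right as drawn, the one reaction is an uncatalysed transfer of two hydrogens from an alcohol to a carbonyl group and so is the other.

The single change between the two structures is the group on C7: the cyclobutyl member has a saturated ring of four carbons there, and the 2-pyridyl member has a six-membered ring holding one nitrogen, joined to C7 through the ring carbon next to that nitrogen. On the left-hand side of each reaction stand methanol and a ketone, with C7 as the carbonyl carbon, doubly bonded to O4 and also carrying a difluoromethyl group. On the right-hand side stand formaldehyde, made up of C9 and O8, and a secondary alcohol, with the former H9 on C7 and the former H8 on O4. For both members, two bonds form, H9-C7 and H8-O4, and two break, H9-C9 and O8-H8, which leaves methanol stripped of both hydrogens. C7-O4 drops to a single bond, and C9-O8 rises to a double bond. On each side the changed group stands directly on C7, an atom whose bonds change, and it is two bonds from O4. C9, O8, H8 and H9 belong to methanol on the left-hand side, apart from the changed group.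

Neither the kind of energy nor the level changes: each number is an electronic reaction energy at B3LYP-D3(BJ)/def2-SVP; a reaction energy is, for both members, the difference between the separate, relaxed molecules of the two sides, left-hand side subtracted from right-hand side; lower means more negative or less positive, and a lower member is named only where the two differ by more than 1.0 kcal/mol; reactants and products keep their gas-phase structures, and the solvent model is applied to these in a single-point calculation.

In the gas phase the reaction energy of the cyclobutyl member is 1.4 kcal/mol and that of the 2-pyridyl member -1.5 kcal/mol, so that the 2-pyridyl member lies 2.9 kcal/mol lower.

The cyclobutyl member has a reaction energy of 1.7 kcal/mol in a conductor-like polarizable continuum model of toluene, the 2-pyridyl member one of -0.6 kcal/mol; the 2-pyridyl member's reaction energy is the lower of the two, by 2.3 kcal/mol.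

Run the 2-pyridyl member's reaction forwards and the cyclobutyl member's backwards, on paper: the energy of that exchange is the 2-pyridyl member's reaction energy less the cyclobutyl member's.

From the gas phase to the conductor-like model of toluene, +0.3 kcal/mol is the shift of the cyclobutyl member's reaction energy and +0.9 kcal/mol that of the 2-pyridyl member's; the difference between the two changes by 0.6 kcal/mol, from -2.9 kcal/mol to -2.3 kcal/mol.

For this class the count runs over 242 pairs, which draw on 215 reactions: this change of medium shifts a reaction energy by 0.5 kcal/mol and the difference within a pair by 0.3 kcal/mol, median sizes; in eight pairs out of ten the difference changes by at most 0.6 kcal/mol; ranking is possible in the gas phase for 153 pairs: in the conductor-like model of toluene the ranking comes out the same in 146, opposite in none, too close to call in 7; this pair was itself counted.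

For one more pair from the class, take the difference as it stands in the gas phase and use that value in the conductor-like model of toluene: eight pairs out of ten stay within 0.6 kcal/mol; in 146 of the 153 ranked pairs the lower member stays the same; single reaction energies are shifted more, but less than twice as much: 0.5 kcal/mol against 0.3 kcal/mol in the median; what is measured is the change of medium, not the error of the continuum model.

For this pair the rule is off by 0.6 kcal/mol, a miss within the 0.6 kcal/mol that covers eight pairs in ten; the 2-pyridyl member stays the lower member, in the gas phase and in the conductor-like model of toluene.

How often such an estimate holds was counted on some computed cases of the class; for further cases it may hold less often.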